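Bonds to make and break, by atom label, in this step: `C[C@H:3]([CH2:7]C#N)[N+:8](C)(C)[O-:4]>>C/[CH:3]=[CH:7]/C#N.C[N:8](C)[OH:4]`. The step drawn here, read from left to right, is a Cope elimination. H7-O4 forms, H7-C7 breaks, C3-N8 breaks, and C7-C3 rises to a double bond. The single molecule on the left, `C[C@H:3]([CH2:7]C#N)[N+:8](C)(C)[O-:4]`, is an amine oxide: N8 carries two methyl groups and a formal plus charge, and O4 carries a formal minus charge. C3 is a stereocentre with a methyl group on it. C7 is the methylene carbon bonded to C3, it bears the cyano group, and H7 is one of its two hydrogens. Two neutral molecules stand on the right. `C/[CH:3]=[CH:7]/C#N` is a nitrile whose new double bond joins C3 and C7, drawn with the methyl and cyano groups trans across it. `C[N:8](C)[OH:4]` is dimethylhydroxylamine, with the former H7 on O4 as the hydrogen of a hydroxyl group. The stereocentre at C3 is gone, and so are the formal charges on N8 and O4. In this class one molecule becomes two; geometries, harmonic frequencies and energies are all computed at B3LYP-D3(BJ)/def2-SVP in the gas phase; both reaction energies are taken between the separate, relaxed molecules of the two sides, the reactant side's energy being taken off the product side's; 298.15 K, every species an ideal gas at 1 atm. This step has an electronic reaction energy of 4.2 kcal/mol; in free energy it stands at -12.6 kcal/mol: a correction of -16.8 kcal/mol. The entropy term alone comes to -14.2 kcal/mol: two molecules move and turn freely where one did, and what was vibration is now free motion; the rest of the correction, -2.6 kcal/mol, is zero-point energy and thermal enthalpy. Taking every class together, over 8,144 computed steps in which one molecule becomes two, none larger than 24 non-hydrogen atoms, the corrections centre on a median of -15.1 kcal/mol, with four in five between -17.1 kcal/mol and -13.3 kcal/mol; for a similar step of a class not counted here: take 15.1 kcal/mol off its electronic reaction energy; margin 2.0 kcal/mol. That margin comes from the steps counted, most of which lose a small molecule, and does not hold for every class: many steps that split a molecule take off about 18 kcal/mol. Set apart as this class, 66 counted steps show a median correction of -17.1 kcal/mol, with -18.4 kcal/mol to -16.2 kcal/mol for four in five; this step's own correction lies inside that range. To estimate the reaction energy in free energy of a further step of this class, take 17.1 kcal/mol off its electronic reaction energy and allow 1.3 kcal/mol, as far as that range reaches from the median; what the margin covers is the correction's spread, not the error of a reaction energy. The coarser rule, worked on this step, gives -10.9 kcal/mol where the calculation has -12.6 kcal/mol: 1.7 kcal/mol apart, inside the coarser rule's margin of 2.0 kcal/mol. The class's rule yields 4.2 kcal/mol less 17.1 kcal/mol, that is -12.9 kcal/mol, and leaves 0.3 kcal/mol to the computed -12.6 kcal/mol: inside the class's margin of 1.3 kcal/mol; here the class's rule comes nearer.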